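`C/[CH:7]=[N:6]\[C:9](C)(O)[NH:5]C`

Notes to self on this step, structures to numbers. In the drawn reactant, C9 carries a methyl group, a hydroxyl group, N5 and N6. N5 bears a methyl group and one hydrogen. N6 is double-bonded to C7, and C7 bears a methyl group and one hydrogen. The reaction as drawn: `C/[CH:7]=[N:6]\[C:9](C)(O)[NH:5]C>>C[CH:7](/[N:6]=[C:9](\C)O)[NH:5]C`.

Comparing the two sides, N5 is bonded to C9 in the reactant and to C7 in the product. N6 stays bonded to both C7 and C9. The hydroxyl group stays on C9, and as drawn no hydrogen changes place. So N5-C7 forms, C9-N5 breaks, C7-N6 drops to a single bond and C9-N6 rises to a double bond, all in the same step. At the saddle point, N5, C7, N6 and C9 form a ring of four atoms.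

The saddle point and the minima on both sides were optimised at B3LYP-D3(BJ)/def2-SVP in the gas phase. Every other level here is a single point on those structures. Open questions: how high is the saddle point above the reactant minimum, where does the product minimum lie, and how far do these numbers differ from level to level?

Unless something else is named, an energy here is an electronic energy at B3LYP-D3(BJ)/def2-SVP in the gas phase, and a barrier is counted from the minimum at the reactant end of the path. On the optimised structures, the calculation gives a barrier in electronic energy above the minimum at the reactant end of the path at B3LYP-D3(BJ)/def2-SVP in the gas phase that comes to 50.8 kcal/mol. The two ends of the step are linked by a reaction energy in electronic energy between the minima at the two ends of the path at B3LYP-D3(BJ)/def2-SVP in the gas phase that comes to -8.0 kcal/mol.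

Next comes a single point on the same structures. This single point yields a barrier in electronic energy above the minimum at the reactant end of the path at B3LYP/def2-SVP//B3LYP-D3(BJ)/def2-SVP in the gas phase that comes to 50.9 kcal/mol. For the two ends, I note a reaction energy in electronic energy between the minima at the two ends of the path at B3LYP/def2-SVP//B3LYP-D3(BJ)/def2-SVP in the gas phase that comes to -8.7 kcal/mol. At B3LYP-D3(BJ)/def2-SVP, in electronic energy, the D3(BJ) dispersion term moves the barrier, counted from the minimum at the reactant end of the path, by 0.2 kcal/mol, which counts as about the same.

Last comes another single point on the same structures. How high is the saddle point there? The computed answer is a barrier in electronic energy above the minimum at the reactant end of the path at M06-2X/def2-TZVP//B3LYP-D3(BJ)/def2-SVP in the gas phase that comes to 52.1 kcal/mol. The two ends are linked by a reaction energy in electronic energy between the minima at the two ends of the path at M06-2X/def2-TZVP//B3LYP-D3(BJ)/def2-SVP in the gas phase that comes to -7.2 kcal/mol. Set against B3LYP-D3(BJ)/def2-SVP, M06-2X/def2-TZVP//B3LYP-D3(BJ)/def2-SVP raises the barrier, counted from the minimum at the reactant end of the path, by 1.3 kcal/mol, both in electronic energy in the gas phase.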